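Start from the drawing: `[CH:2]#[N+:5][S-:8].C[C:3](C)=[CH:9]c1ccc(Cl)cc1>>C[C:3]1(C)[S:8][N:5]=[CH:2][C@H:9]1c1ccc(Cl)cc1`. On the left, C2 carries one hydrogen and is joined to N5 by a triple bond; N5 carries a formal positive charge and S8, at the end of the chain, a formal negative one. In the alkene, C3 bears two methyl groups, and C9 bears one hydrogen and a chlorophenyl ring. The step drawn here, read from left to right, is a 1,3-dipolar cycloaddition of a nitrile sulfide to an alkene.

What has to be known before any number can mean something? Which bonds are at stake, to begin with. C2-C9 forms and S8-C3 forms, so a five-membered ring closes through C3, S8, N5, C2 and C9. C9-C3 drops to a single bond, and C2-N5, drawn triple on the left, is drawn double on the right.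

Where do the structures behind the energies come from? The saddle point and the minima on both sides were optimised at B3LYP-D3(BJ)/def2-SVP, and every further level is a single point on those geometries. The convention needs fixing now: the level is B3LYP-D3(BJ)/def2-SVP in the gas phase and the energies are given in electronic energy, unless something else is named; a barrier is counted from the separated molecules.

Two questions stay open. How high is the saddle point at the level of its own geometry? And how far does that number differ from level to level? The calculation starts the answer with a barrier of 5.2 kcal/mol in electronic energy above the separated molecules at B3LYP-D3(BJ)/def2-SVP in the gas phase. For the whole step, from one side of the arrow to the other, it finds a -44.1 kcal/mol reaction energy in electronic energy between the separate, relaxed molecules of the two sides at B3LYP-D3(BJ)/def2-SVP in the gas phase.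

A sceptic will not take one level's word for this, so the next test keeps the basis set and replaces the functional. That single point brings a barrier of 9.3 kcal/mol in electronic energy above the separated molecules at ωB97X-D/def2-SVP//B3LYP-D3(BJ)/def2-SVP in the gas phase. What is the shift, exactly? In electronic energy in the gas phase, the change from B3LYP-D3(BJ)/def2-SVP to ωB97X-D/def2-SVP//B3LYP-D3(BJ)/def2-SVP raises the barrier, counted from the separated molecules, by 4.0 kcal/mol. The whole step at that level comes to a -50.4 kcal/mol reaction energy in electronic energy between the separate, relaxed molecules of the two sides at ωB97X-D/def2-SVP//B3LYP-D3(BJ)/def2-SVP in the gas phase.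

Now keep that functional and replace the basis set. The answer is a barrier of 12.1 kcal/mol in electronic energy above the separated molecules at ωB97X-D/def2-TZVP//B3LYP-D3(BJ)/def2-SVP in the gas phase. And against the level of the geometry? In electronic energy in the gas phase, the change from B3LYP-D3(BJ)/def2-SVP to ωB97X-D/def2-TZVP//B3LYP-D3(BJ)/def2-SVP raises the barrier, counted from the separated molecules, by 6.9 kcal/mol. Across the arrow there stands a -47.7 kcal/mol reaction energy in electronic energy between the separate, relaxed molecules of the two sides at ωB97X-D/def2-TZVP//B3LYP-D3(BJ)/def2-SVP in the gas phase.

One level remains, with a functional and a basis set of its own. It brings a barrier of 9.6 kcal/mol in electronic energy above the separated molecules at M06-2X/6-311+G(d,p)//B3LYP-D3(BJ)/def2-SVP in the gas phase. How large is the shift this time? In electronic energy in the gas phase, the change from B3LYP-D3(BJ)/def2-SVP to M06-2X/6-311+G(d,p)//B3LYP-D3(BJ)/def2-SVP raises the barrier, counted from the separated molecules, by 4.4 kcal/mol. For the whole step it gives a -47.9 kcal/mol reaction energy in electronic energy between the separate, relaxed molecules of the two sides at M06-2X/6-311+G(d,p)//B3LYP-D3(BJ)/def2-SVP in the gas phase.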